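Study notes on one pair. The phenoxy member: `C[C:6]1=[C:4](Oc2ccccc2)[CH2:5][C:1](=O)[O:3][CH2:9]1>>C[C:6]([C:4](Oc1ccccc1)=[CH2:5])=[CH2:9].O=[C:1]=[O:3]`. The acetoxy member: `CC(=O)O[C:4]1=[C:6](C)[CH2:9][O:3][C:1](=O)[CH2:5]1>>CC(=O)O[C:4]([C:6](C)=[CH2:9])=[CH2:5].O=[C:1]=[O:3]`. The two reactions drawn here belong to one class: read from left to right, each is a retro-hetero-Diels-Alder loss of carbon dioxide from a 3,6-dihydro-2-pyranone to a diene.

Same in both: the reactant is a six-membered cyclic ester with a methyl group on one of its two alkene carbons. Going round the ring: C1, which carries the exocyclic carbonyl oxygen, then ring oxygen O3, methylene C9, C6 with the methyl group, C4, methylene C5, and back to C1. The ring double bond is C4-C6. Two bonds break, identically in the phenoxy member and the acetoxy member: C1-C5 and C9-O3. No bond forms between atoms that start out unconnected. Along the ring, C5-C4 rises to a double bond, C6-C9 rises to a double bond, C4-C6 drops to a single bond, and O3-C1 rises to a double bond.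

The one change sits on C4. In the phenoxy member, C4 carries an oxygen bonded to a phenyl ring; in the acetoxy member, it carries an oxygen bonded to an acetyl group. The atom attached to C4 is an oxygen in both, so the difference starts one atom out from it. C4 neither breaks a bond nor gains a new partner, but both of its ring bonds change order, and it is bonded directly to C5, one end of the breaking C1-C5 bond. The products are carbon dioxide, built from C1, O3 and the carbonyl oxygen, and an open-chain diene, C5-C4-C6-C9, with the methyl group on C6 and the phenoxy or acetoxy group on C4.

A gap is called only where it is larger than 1.0 kcal/mol; both members' barriers are counted from the reactant at its lowest located minimum; both levels use one set of geometries, optimised at B3LYP-D3(BJ)/def2-SVP; the kind of energy and the medium stay the same throughout: electronic energy, in the gas phase.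

For the phenoxy member the barrier at M06-2X/def2-TZVP is 39.6 kcal/mol, for the acetoxy member it is 46.2 kcal/mol: the phenoxy member has the lower barrier, by 6.6 kcal/mol.

At ωB97M-V/def2-TZVP, the phenoxy member has a barrier of 37.6 kcal/mol and the acetoxy member one of 44.5 kcal/mol: the two lie 6.9 kcal/mol apart, and the phenoxy member has the lower barrier.

With the change of level the phenoxy member's barrier moves by -2.0 kcal/mol and the acetoxy member's by -1.7 kcal/mol; with its sign, as the acetoxy member's barrier less the phenoxy member's, the gap reads +6.6 kcal/mol and then +6.9 kcal/mol: a move of 0.3 kcal/mol.

Across 387 counted pairs of 306 reactions in this class, the median size of a barrier's move is 1.5 kcal/mol, that of a gap's move 0.2 kcal/mol; 0.4 kcal/mol or less is the move of eight gaps in ten; counted over the 255 pairs whose gap is called at M06-2X/def2-TZVP: the same order at ωB97M-V/def2-TZVP in 243, the other order in none, too close to call in 12; this pair is one of those counted.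

For a further pair of this class, the gap at ωB97M-V/def2-TZVP is usually found within 0.4 kcal/mol of the gap at M06-2X/def2-TZVP; a single barrier is another matter: its median move, 1.5 kcal/mol, is at least twice the gap's, 0.2 kcal/mol; the 0.4 kcal/mol comes from the spread of the gaps' moves and says nothing of the error of either level.

Here the gap moves by 0.3 kcal/mol, which is within the allowance of 0.4 kcal/mol; the pair's order holds: the phenoxy member has the lower barrier at M06-2X/def2-TZVP and at ωB97M-V/def2-TZVP.

How often such an estimate holds was counted on some computed cases of the class; for further cases it may hold less often.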